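Start from the drawings. The hydroxy member is `C/[C:9](=[C:2](\N)O)[CH2:5][CH:1]=O` and the methyl member is `C/[C:2](N)=[C:9](/C)[CH2:5][CH:1]=O`. In both, C9 is doubly bonded to C2, C9 carries a methyl group and the methylene C5, and C5 carries the aldehyde carbon C1. C2 carries an amino group in both members. The one thing that varies is the second group on C2: hydroxy in one case, methyl in the other. That position is a reacting atom itself. The bond C5-C2 forms, C9-C1 forms, C5-C1 breaks, and C2-C9 drops to a single bond. The product has a three-membered ring of C9, C2 and C5, with the aldehyde group now on C9, as in `CC1(C=O)CC1(N)O`.

What would one guess from that alone? The forecaster reasoned that C2 takes on positive character as C9 reaches for C1. It thought that a lone pair on the hydroxy oxygen should support such a centre better than a methyl group would. The forecaster expected the hydroxy group to push electron density onto C9 as well, which should help the attack on C1. It expected the hydroxy member to have the lower barrier, by a moderate margin.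

Convention for my notes: energies are given in electronic energy at ωB97M-V/def2-TZVP//B3LYP-D3(BJ)/def2-SVP in the gas phase, unless something else is named, and a barrier is counted from the minimum at the reactant end of the path. On the direction, the blind forecast that the hydroxy member would have the lower barrier does not hold: the barrier in electronic energy above the minimum at the reactant end of the path at ωB97M-V/def2-TZVP//B3LYP-D3(BJ)/def2-SVP in the gas phase for the hydroxy member, 68.6 kcal/mol, is higher than that for the methyl member, 65.6 kcal/mol. As for the size of the gap, the blind forecast of 3.0 kcal/mol for the gap by which the hydroxy member would lie below the other, both barriers taken in electronic energy above the minimum at the reactant end of the path at ωB97M-V/def2-TZVP//B3LYP-D3(BJ)/def2-SVP in the gas phase, came out 6.0 kcal/mol too large. Written as one difference, the barrier in electronic energy above the minimum at the reactant end of the path at ωB97M-V/def2-TZVP//B3LYP-D3(BJ)/def2-SVP in the gas phase of the hydroxy member lies 3.0 kcal/mol above that of the methyl member.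

Now the two transition states, where the reacting atoms form a ring of four atoms. A definition beforehand: by bond order is meant the Wiberg bond order in the IAO basis, by charge the IAO charge, at B3LYP-D3(BJ)/def2-SVP. The varied group stands on C2. The bond to ask about at once is C5-C2, and here the share of its change in bond order that C5-C2 has made at the transition state of the methyl member, 31%, is larger than that at the transition state of the hydroxy member, 23%. Within each member, at the transition state of the hydroxy member, C5-C2 is less advanced than C9-C1, and at the transition state of the methyl member, C9-C1 is further along than C5-C2. For the hydroxy member there is one further ordering: C5-C1 is further along than C5-C2 at the transition state of the hydroxy member. Everything away from C2 and C5 can be noted in one go: the two members are about the same in the share of its change in bond order that C9-C1 has made, the share of its change in bond order that C5-C1 has made, the charge on C1 and the charge on C9, all at the transition state. On position along the path, the transition state is central in both members. For the end points, the reaction energy in electronic energy between the minima at the two ends of the path at ωB97M-V/def2-TZVP//B3LYP-D3(BJ)/def2-SVP in the gas phase for the methyl member, 8.0 kcal/mol, and that for the hydroxy member, 8.2 kcal/mol, are about the same.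

Then the charges on the two atoms of the new ring bond. At C2, the charge on C2 at the transition state of the hydroxy member, 0.41 e, is more positive than that at the transition state of the methyl member, 0.24 e. At its partner, the charge on C5 at the transition state of the methyl member, -0.37 e, is more positive than that at the transition state of the hydroxy member, -0.42 e. Which charge on C5 goes with which barrier in this pair? In this pair the lower barrier in electronic energy above the minimum at the reactant end of the path at ωB97M-V/def2-TZVP//B3LYP-D3(BJ)/def2-SVP in the gas phase goes with the less negative charge on C5 at the transition state.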